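Which number do I quote as the barrier for this step?

Start with the structures, before any energy. The reaction as drawn is `C[C@H:4]1[C:5](C2CC2)=[CH:3][CH2:2][S:9]1(=O)=O>>C/[CH:4]=[C:5](/C1CC1)[CH:3]=[CH2:2].O=[S:9]=O`. The reactant is a five-membered ring. S9 carries two oxygens and is bonded to C4 and to C2. C4 bears a methyl group, and its neighbour C5 bears a cyclopropyl group. C3 carries one hydrogen, and C2 is a methylene. As drawn, from left to right, this step is a cheletropic loss of sulfur dioxide from a 3-sulfolene to a diene. C4-S9 and C2-S9 both break. C4-C5 rises to a double bond, C3-C2 rises to a double bond, and C5-C3 drops to a single bond.

So your question splits into smaller ones. How high is the saddle point between these two ends? What becomes of that height when the kind of energy is changed, when the level of theory is changed on the same geometries, and when a solvent is put around the molecule?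

One convention comes first: barriers are counted from the reactant at its lowest located minimum; unless something else is named they are given in electronic energy, in the gas phase, at ωB97M-V/def2-TZVP//B3LYP-D3(BJ)/def2-SVP. For this step the calculation finds a barrier of 38.5 kcal/mol in electronic energy above the reactant at its lowest located minimum at ωB97M-V/def2-TZVP//B3LYP-D3(BJ)/def2-SVP in the gas phase.

Now walk through the kinds of energy, one at a time. Zero-point energy is the energy of vibration that a molecule retains even at absolute zero. With that term included, the step has a barrier of 36.5 kcal/mol in electronic energy with zero-point energy above the reactant at its lowest located minimum at ωB97M-V/def2-TZVP//B3LYP-D3(BJ)/def2-SVP in the gas phase. Next in line, the same saddle point shows a barrier of 36.9 kcal/mol in enthalpy above the reactant at its lowest located minimum at ωB97M-V/def2-TZVP//B3LYP-D3(BJ)/def2-SVP in the gas phase. One kind further on, we reach a barrier of 36.0 kcal/mol in free energy (harmonic, 1 atm) above the reactant at its lowest located minimum at ωB97M-V/def2-TZVP//B3LYP-D3(BJ)/def2-SVP in the gas phase. A different treatment of the low modes brings a barrier of 35.9 kcal/mol in free energy (low modes after Grimme, 1 atm) above the reactant at its lowest located minimum at ωB97M-V/def2-TZVP//B3LYP-D3(BJ)/def2-SVP in the gas phase. The standard state comes at the end of this walk, with a barrier of 36.0 kcal/mol in free energy (harmonic, 1 M) above the reactant at its lowest located minimum at ωB97M-V/def2-TZVP//B3LYP-D3(BJ)/def2-SVP in the gas phase and a barrier of 35.9 kcal/mol in free energy (low modes after Grimme, 1 M) above the reactant at its lowest located minimum at ωB97M-V/def2-TZVP//B3LYP-D3(BJ)/def2-SVP in the gas phase.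

Now leave the geometries alone and change the method that evaluates them. With the saddle point and the minima on both sides kept as optimised at B3LYP-D3(BJ)/def2-SVP, the barrier in electronic energy above the reactant at its lowest located minimum in the gas phase comes to 22.3 kcal/mol at B3LYP-D3(BJ)/def2-SVP, 34.0 kcal/mol at M06-2X/6-31G(d), 36.8 kcal/mol at PBE0-D3(BJ)/def2-TZVP and 38.5 kcal/mol at ωB97M-V/def2-TZVP. Written as a shift, going from B3LYP-D3(BJ)/def2-SVP to M06-2X/6-31G(d)//B3LYP-D3(BJ)/def2-SVP, in electronic energy in the gas phase, raises the barrier, counted from the reactant at its lowest located minimum, by 11.7 kcal/mol. In the same way, going from B3LYP-D3(BJ)/def2-SVP to PBE0-D3(BJ)/def2-TZVP//B3LYP-D3(BJ)/def2-SVP, in electronic energy in the gas phase, raises the barrier, counted from the reactant at its lowest located minimum, by 14.5 kcal/mol.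

The medium remains, with two continuum models for each of two solvents. For the first solvent, going from the gas phase to a conductor-like polarizable continuum model of toluene at B3LYP-D3(BJ)/def2-SVP, in electronic energy, raises the barrier, counted from the reactant at its lowest located minimum, by 1.1 kcal/mol, and going from the gas phase to the SMD (solvation model based on density) continuum model of toluene at B3LYP-D3(BJ)/def2-SVP, in electronic energy, raises the barrier, counted from the reactant at its lowest located minimum, by 1.1 kcal/mol. For the second solvent, going from the gas phase to a conductor-like polarizable continuum model of acetonitrile at B3LYP-D3(BJ)/def2-SVP, in electronic energy, raises the barrier, counted from the reactant at its lowest located minimum, by 1.8 kcal/mol, and going from the gas phase to the SMD (solvation model based on density) continuum model of acetonitrile at B3LYP-D3(BJ)/def2-SVP, in electronic energy, raises the barrier, counted from the reactant at its lowest located minimum, by 1.8 kcal/mol.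

The step ends in the diene `C=C/C(=C\C)C1CC1` and `O=S=O`. For this end of the path the calculation has a 14.8 kcal/mol reaction energy in electronic energy between the minima at the two ends of the path at ωB97M-V/def2-TZVP//B3LYP-D3(BJ)/def2-SVP in the gas phase, and beside it a 1.7 kcal/mol reaction energy in electronic energy between the minima at the two ends of the path at B3LYP-D3(BJ)/def2-SVP in the gas phase.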